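Bonds made and broken in `CCC[O:1][C:7](=O)[NH2:9]>>CCC[O:1][N:9]=[C:7]=O.[H][H]`: N9-H9a breaks, N9-H9b breaks, O1-C7 breaks; H9a-H9b forms and O1-N9 forms. That makes three bonds broken and two made in the same step.

Reading the drawn structures. The reactant `CCC[O:1][C:7]([NH2:9])=O` has the propoxy oxygen O1 on the carbonyl carbon C7, and C7 also carries N9 with its two hydrogens, H9a and H9b. In the product `CCC[O:1][N:9]=[C:7]=O` the propoxy oxygen sits on N9, and N9 is drawn with a double bond to C7, which keeps its own oxygen. So O1 moves from C7 to the neighbouring atom N9, and the two hydrogens leave N9 as `[H][H]`. In the drawings C7-N9 rises to a double bond.

The atoms that take part are O1, C7, N9, H9a and H9b. Both hydrogens come off one and the same nitrogen. The migrating oxygen ends up on that nitrogen.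

Questions to myself. How high is the climb for a step that changes this many bonds? What does the step cost from one end to the other? And how much does the barrier move when the functional and the basis set are changed while the geometries stay as they were found?

Convention for the energies, noted once: barriers are counted from the minimum at the reactant end of the path; unless something else is named they are given in electronic energy, in the gas phase, at B3LYP-D3(BJ)/def2-SVP.

At the geometry's own level the calculation gives a barrier of 124.6 kcal/mol in electronic energy above the minimum at the reactant end of the path at B3LYP-D3(BJ)/def2-SVP in the gas phase. For the two ends of the path it gives a reaction energy of 90.1 kcal/mol in electronic energy between the minima at the two ends of the path at B3LYP-D3(BJ)/def2-SVP in the gas phase.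

Now the other levels, one functional after another. I start with the same functional and basis set minus the correction term. Here the calculation gives a barrier of 124.8 kcal/mol in electronic energy above the minimum at the reactant end of the path at B3LYP/def2-SVP//B3LYP-D3(BJ)/def2-SVP in the gas phase. Against the starting value, going from B3LYP-D3(BJ)/def2-SVP to B3LYP/def2-SVP//B3LYP-D3(BJ)/def2-SVP, in electronic energy in the gas phase, moves the barrier, counted from the minimum at the reactant end of the path, by 0.3 kcal/mol, which counts as about the same. The calculation also gives a reaction energy of 89.1 kcal/mol in electronic energy between the minima at the two ends of the path at B3LYP/def2-SVP//B3LYP-D3(BJ)/def2-SVP in the gas phase.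

Next functional, now with the other basis set. The calculation gives a barrier of 130.3 kcal/mol in electronic energy above the minimum at the reactant end of the path at M06-2X/def2-TZVP//B3LYP-D3(BJ)/def2-SVP in the gas phase. As for the shift, going from B3LYP-D3(BJ)/def2-SVP to M06-2X/def2-TZVP//B3LYP-D3(BJ)/def2-SVP, in electronic energy in the gas phase, raises the barrier, counted from the minimum at the reactant end of the path, by 5.7 kcal/mol. Between the ends it gives a reaction energy of 92.8 kcal/mol in electronic energy between the minima at the two ends of the path at M06-2X/def2-TZVP//B3LYP-D3(BJ)/def2-SVP in the gas phase.

Third functional, same basis set as the one just used. The calculation gives a barrier of 126.7 kcal/mol in electronic energy above the minimum at the reactant end of the path at ωB97M-V/def2-TZVP//B3LYP-D3(BJ)/def2-SVP in the gas phase, and between the ends a reaction energy of 93.0 kcal/mol in electronic energy between the minima at the two ends of the path at ωB97M-V/def2-TZVP//B3LYP-D3(BJ)/def2-SVP in the gas phase. As for the shift, going from B3LYP-D3(BJ)/def2-SVP to ωB97M-V/def2-TZVP//B3LYP-D3(BJ)/def2-SVP, in electronic energy in the gas phase, raises the barrier, counted from the minimum at the reactant end of the path, by 2.2 kcal/mol.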